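For the step `CS(=O)(=O)[N:6]=[N+:1]=[N-:3].CC[C:9]#[CH:5]>>CC[c:9]1[n:6](S(C)(=O)=O)[n:1][n:3][cH:5]1`, how long are the two forming bonds at the transition state, how far along the path does that transition state lie, and how high is the barrier?

The forecaster reasoned that the sulfonyl group should pull electrons out of the azide and lower its empty orbital. That would make the interaction of this empty orbital with the filled orbital of the alkyne the controlling one.

The step drawn here, read from left to right, is a 1,3-dipolar cycloaddition of an azide to an alkyne.

Partner A is `CS(=O)(=O)[N:6]=[N+:1]=[N-:3]`, which bears N1, N3 and N6, and partner B is `[CH:5]#[C:9]CC`, which bears C5 and C9. N6, N1 and N3 form the azide chain, with N6 bonded to sulfur and N3 at the free end. C9-C5 is drawn as a triple bond in the alkyne, and C9 carries the ethyl group while C5 carries hydrogen. In the product N6 is bonded to C9 and N3 is bonded to C5, so N6-C9 and N3-C5 are the new bonds. The five ring atoms are N6, N1, N3, C5 and C9, and the sulfonyl group on N6 stands next to the ethyl group on C9.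

The forecaster expected the filled orbital of the alkyne to have its larger lobe on C5. It reasoned, mistakenly, that the empty orbital of the azide should be largest on N6, when in fact that orbital is larger on the terminal nitrogen, N3. The pairing drawn here would, on that mistaken premise, be the mismatched one, and it would also bring the sulfonyl and ethyl groups side by side. The forecaster judged that these two effects should raise the barrier, while the electron-poor azide should hold it below that of a simple alkyl azide. The forecaster reasoned that N6-C9 should be the longer of the two forming bonds at the transition state, since it should pair the supposedly mismatched lobes and carry both groups at its ends. It reasoned that N3-C5 should be the shorter one, joining the terminal nitrogen to the open terminal carbon, and here it mistook that nitrogen for the nucleophilic end, which in an azide is the substituted nitrogen. The forecaster pictured an azide that was bent but still distant from the ring geometry, and it concluded that the transition state should be central.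

Now to the calculation. The path has a single stage, and the saddle point carries a single imaginary frequency of 385i cm-1. Of the stretching of the two forming bonds in the imaginary mode, N3-C5 makes up 72%.

At the nitrogen bearing the sulfonyl group, the optimised structure has N6-C9 measuring 2.28 Å at the transition state. The forecast of 2.30 Å for N6-C9 turned out 0.02 Å too long, which counts as a hit.

At the terminal carbon, the same geometry has N3-C5 measuring 2.11 Å. The forecast of 2.15 Å for N3-C5 turned out 0.04 Å too long, which counts as a hit.

The ring of the product closes with N6-C9 measuring 1.37 Å at the product end of the path and N3-C5 measuring 1.37 Å.

The next matter is the position of the transition state on the path. The charges are IAO charges and the bond orders are of Wiberg's kind, in the IAO basis, at B3LYP-D3(BJ)/def2-SVP. The bond order of N3-C5 at the transition state, 0.34, is larger than that of N6-C9, 0.22. Among the bonds drawn in the reactants, the saddle point has N6-N1 with a bond order of 1.38 at the transition state, N1-N3 with a bond order of 2.14 and C9-C5 with a bond order of 2.52. On the scale of the whole change, N6-C9 has covered 18% of the way to its product bond order, while N3-C5 has covered 25% of the way to its product bond order. The two forming bonds have made 22% of their change in bond order on average. The blind forecast that the transition state would be central does not hold: the transition state is early.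

The energy remains. What follows is electronic energy at ωB97M-V/def2-TZVP on geometries from B3LYP-D3(BJ)/def2-SVP in the gas phase, with each barrier counted from the separated molecules, wherever nothing else is named. Between the two ends of the step lies a reaction energy that comes to -66.2 kcal/mol between the separate, relaxed molecules of the two sides, in electronic energy at ωB97M-V/def2-TZVP//B3LYP-D3(BJ)/def2-SVP in the gas phase. For the frontier orbitals, the gap from the HOMO of partner B to the LUMO of partner A at B3LYP-D3(BJ)/def2-SVP, 5.2 eV, is smaller than the gap from the HOMO of partner A to the LUMO of partner B at B3LYP-D3(BJ)/def2-SVP, 9.3 eV. The cost of bringing each partner into its shape at the saddle point is a distortion energy, and the electronic distortion energy of partner B at B3LYP-D3(BJ)/def2-SVP in the gas phase, 7.2 kcal/mol, is smaller than that of partner A, 22.8 kcal/mol. Against this stands an electronic interaction energy of -17.9 kcal/mol between the two distorted partners at the transition state at B3LYP-D3(BJ)/def2-SVP in the gas phase. The 22.8 kcal/mol of electronic energy to distort partner A, the 7.2 kcal/mol of electronic energy to distort partner B and the electronic interaction energy of -17.9 kcal/mol between them add up to the barrier of 12.1 kcal/mol in electronic energy above the separated molecules at B3LYP-D3(BJ)/def2-SVP in the gas phase.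

For the step as drawn, the calculation arrives at a barrier that comes to 18.5 kcal/mol above the separated molecules, in electronic energy at ωB97M-V/def2-TZVP//B3LYP-D3(BJ)/def2-SVP in the gas phase. The blind forecast of 23.0 kcal/mol for the barrier in electronic energy above the separated molecules at ωB97M-V/def2-TZVP//B3LYP-D3(BJ)/def2-SVP in the gas phase turned out 4.5 kcal/mol too high.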